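How far along its path does the saddle point of this step lie, and where does that place it among the steps of its class?

Let us begin at the reactant end of the path, where both partners stand complete and no bond has started to change. The whole step, as drawn, is `C[C:5]#[N+:7][CH2-:2].C1[CH:1]=[CH:9]1>>C[C:5]1=[N:7][CH2:2][C@@H:9]2C[C@H:1]12`. The step drawn here, read from left to right, is a 1,3-dipolar cycloaddition of a nitrile ylide to an alkene.

Start with the ylide, `C[C:5]#[N+:7][CH2-:2]`. Its chain of reacting atoms runs C2, N7, C5. C2 is a methylene end, with two hydrogens and a formal negative charge. N7, in the middle of the chain, carries a formal positive charge and bears no group of its own. C5 is drawn with a triple bond to N7, and it bears a methyl group, the one substituent on the ylide.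

Now the other partner, `C1[CH:1]=[CH:9]1`, which is cyclopropene. Cyclopropene is a three-membered ring of carbon atoms with one double bond in it. That double bond joins C1 and C9. Each of these atoms carries one hydrogen, and both are bonded to the third ring atom, a methylene carbon. As drawn, C1 and C9 bear the same groups.

Let the partners meet. C5 of the ylide bonds to C1 of the alkene, and C5-C1 forms as a new bond. At the other end of the chain, C2 bonds to C9, and C2-C9 forms as a new bond. Those are the two bonds that form in this step, both between carbon atoms. C1-C9 drops to a single bond. None of the bonds breaks outright: atoms joined in the partners stay joined.

The product is `C[C:5]1=[N:7][CH2:2][C@@H:9]2C[C@H:1]12`. It has a five-membered ring fused to a three-membered ring. The new ring runs through C5, N7, C2, C9 and C1, and it closes at C5-C1. The ring of cyclopropene remains, and C1-C9 is the bond that the two rings share. C5 still bears its methyl group and is drawn with a double bond to N7. C2 is now a methylene carbon between N7 and C9, and the product is drawn with no formal charges. C1 and C9 each keep one hydrogen and the methylene carbon between them.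

How far, then, have C5-C1 and C2-C9 come at the saddle point?

Energies are electronic, at B3LYP-D3(BJ)/def2-SVP in the gas phase, counted from the complex of the two partners; how far a bond has come means the share made of its change in Wiberg bond order between the path's two ends. This step's barrier is 3.0 kcal/mol and its reaction energy -94.9 kcal/mol. The saddle point in numbers: C5-C1 2.51 Å (bond order 0.18) and C2-C9 2.61 Å (bond order 0.17). On the mean the two forming bonds have come 16% of their way at the saddle point; the 166 steps of its class computed alike show a median of 23%, eight of ten between 17% and 27%: this step lies at the lower edge of that span, within a point of its end. Cut in two at their median reaction energy, -61.9 kcal/mol, these steps part so: the more downhill half has its saddle points at a median of 22%, the other half at 24%: in this class the bonds have come less far at the saddle points of the more downhill steps; this step is of the more downhill half. Its class beside two others computed alike, in the order of their median reaction energies; each gives that median and the median of how far the bonds have come at the saddle points: this step's class, 166 steps: -61.9 kcal/mol, 23%; a rearrangement of an isocyanide to a nitrile, 195 steps: -19.3 kcal/mol, 61%; a Cope rearrangement, 509 steps: -2.0 kcal/mol, 49%. In this step's class the bonds have come within 6 points of the class's median in eight of ten or more of the steps: so much to allow for on a next step of the class; less far the more downhill that next step is. For steps of this kind the more reliable ωB97M-V/def2-TZVP puts the reaction energy about 8 kcal/mol lower than B3LYP-D3(BJ)/def2-SVP does, which would make it about -103 kcal/mol for this step. At ωB97M-V/def2-TZVP the median reaction energy for this step's class would be about -70 kcal/mol in place of -61.9 kcal/mol.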